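Start with what the drawing tells you. Here is the oxazol-2-yl member: `C=C/C=C/[c:2]1o[cH:3][cH:7][cH:9]1.c1coc(C[CH:4]=[O:1])n1>>C=C/C=C/[C@:2]12O[C@H:3]([CH:7]=[CH:9]1)[C@@H:4](Cc1ncco1)[O:1]2`. And here is the fluoro member: `C=C/C=C/[c:2]1o[cH:3][cH:7][cH:9]1.FC[CH:4]=[O:1]>>C=C/C=C/[C@:2]12O[C@H:3]([CH:7]=[CH:9]1)[C@@H:4](CF)[O:1]2`. What sits on the reacting atoms? In both, C2 of the furan ring carries the butadienyl chain, C3 carries a hydrogen, and C4 is the aldehyde carbon with O1 as its oxygen. Two bonds form, C3-C4 and C2-O1. C7-C9 rises to a double bond, C3-C7 and C9-C2 drop to single bonds, and C4-O1 drops to a single bond.

So what has been changed? One group, and it stands on no reacting atom. In both aldehydes C4 carries a methylene carbon, and that carbon bears either the oxazol-2-yl ring or a fluorine. The change sits next to C4.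

What would you expect from these structures? The forecaster reasoned that the barrier would depend largely on how electrophilic C4 would be. It thought that fluorine would pull density through the bonds and make C4 more positive. It expected the oxazol-2-yl ring to withdraw more weakly through the methylene. The forecaster concluded that fluorine should give its member the lower barrier. It expected dispersion from the larger ring to narrow the gap between the two barriers.

Energies are given in electronic energy at ωB97M-V/def2-TZVP//B3LYP-D3(BJ)/def2-SVP in the gas phase and a barrier is counted from the separated molecules, unless something else is named. The direction first: the blind forecast that the fluoro member would have the lower barrier holds: the barrier in electronic energy above the separated molecules at ωB97M-V/def2-TZVP//B3LYP-D3(BJ)/def2-SVP in the gas phase for the oxazol-2-yl member, 21.6 kcal/mol, is higher than that for the fluoro member, 20.5 kcal/mol. The blind forecast of 1.5 kcal/mol for the gap by which the fluoro member would lie below the other, both barriers taken in electronic energy above the separated molecules at ωB97M-V/def2-TZVP//B3LYP-D3(BJ)/def2-SVP in the gas phase, came out 0.4 kcal/mol too large, which counts as a hit. In the calculation, the barrier in electronic energy above the separated molecules at ωB97M-V/def2-TZVP//B3LYP-D3(BJ)/def2-SVP in the gas phase of the oxazol-2-yl member lies 1.1 kcal/mol above that of the fluoro member.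

Now take each transition state in turn. The bond orders are of Wiberg's kind, in the IAO basis, at B3LYP-D3(BJ)/def2-SVP. The group stands beside C4. The bond to ask about is C3-C4, which reaches that atom, and then C2-O1. How far has each come in the oxazol-2-yl member? C3-C4 is further along than C2-O1 at the transition state of the oxazol-2-yl member. And in the fluoro member? At the transition state of the fluoro member, C2-O1 is less advanced than C3-C4. Setting the two members side by side, the two members are about the same in the C3-C4 distance, the C2-O1 distance, the share of its change in bond order that C3-C4 has made and the share of its change in bond order that C2-O1 has made, all at the transition state.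

Where on the path do you stand at these points? The transition state is central in both members. And where does the step end? The reaction energy in electronic energy between the separate, relaxed molecules of the two sides at ωB97M-V/def2-TZVP//B3LYP-D3(BJ)/def2-SVP in the gas phase for the fluoro member, 1.3 kcal/mol, and that for the oxazol-2-yl member, 2.0 kcal/mol, are about the same. A final look at the two barriers: the barrier in electronic energy above the separated molecules at B3LYP-D3(BJ)/def2-SVP in the gas phase for the fluoro member, 19.7 kcal/mol, is lower than that for the oxazol-2-yl member, 21.0 kcal/mol.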